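Shown `C([C@@]12[C:2](=[CH:4][C@@]([C@H]([C@]1(C)CC[C@H]2C)C)(C=C)O)[O:7][CH2:1][CH:5]=[CH2:3])(OC)=O>>[C@@]12([C@@H](CC[C@]1([C@@H]([C@@](C=C)([C@@H:4]([C:2]2=[O:7])[CH2:3][CH:5]=[CH2:1])O)C)C)C)C(=O)OC`, the forecaster thought first of the simple parent ether and expected a barrier close to that of the parent. Read left to right, the step is the Claisen rearrangement of an allyl enol ether. The reactant has a six-membered ring fused to a five-membered ring. Within the six-membered ring, the double bond joins C2 and C4, and O7 on C2 carries the allyl group through C1. The ring carbon next to C2 bears the ester group, and the ring carbon next to C4 bears the hydroxyl and vinyl groups. Between the two drawn structures, C3-C4 forms and C1-O7 breaks; C2-C4 turns into a single bond, O7-C2 becomes double, C5-C1 turns into a double bond and C3-C5 falls to a single bond. In the product, O7 is a ketone oxygen on C2, and C5 and C1 make up the terminal alkene.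

The forecaster reasoned that substitution at C2 should stabilise the polarised transition state as C2 changes towards a carbonyl carbon. It argued that the ring holding the enol ether should organise the vinyl part in advance. Against this, the forecaster expected the carbinol carbon beside C4 to obstruct the approach of C3. It concluded that these effects would nearly cancel and that a small net lowering would remain. The forecaster expected the C1-O7 bond to stretch at the saddle point, with the substitution at C2 helping. The C3-C4 distance should remain long, with the neighbours of C4 keeping it from closing further.

Energies are gas-phase electronic energy, measured from the path's first minimum. The neural network potential OrbMol v2 yielded the geometries and energies. For this rearrangement the computation returns a barrier of 33.8 kcal/mol. The blind forecast of 28.5 kcal/mol for the barrier was 5.3 kcal/mol too low. The overall step has a reaction energy that comes to -11.7 kcal/mol from one end of the path to the other. The path began from one initial conformer.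

The Wiberg bond orders stem from GFN2-xTB. The ring part of the saddle point shows C2-C4 with a bond order of 1.42 in the transition state and O7-C2 with a bond order of 1.40. The allyl part has C5-C1 with a bond order of 1.41 and C3-C5 with a bond order of 1.52. The bond to oxygen that breaks has C1-O7 with a bond order of 0.41. Turning to lengths, the optimised reactant has C1-O7 measuring 1.42 Å at the start of the path. The saddle point has a C1-O7 distance of 1.94 Å at the saddle. The guess of 2.00 Å for C1-O7 ended up 0.06 Å too long. The new bond at C4 has C3-C4 with a bond order of 0.34. The optimised product has a C3-C4 distance of 1.54 Å at the product end. The saddle point, for its part, has a C3-C4 distance of 2.25 Å at the saddle. The forecast of 2.30 Å for C3-C4 came out 0.05 Å too long. The potential mimics ωB97M-V in def2-TZVPD. To match DFT on like steps, the energy of the saddle point was lowered by three tenths of a kcal/mol.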